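In `Fc1cc(F)cc([C:1](=[CH2:9])[N-:4][N+:8]#[C:7]c2ccccc2)c1>>Fc1cc(F)cc([C:1]2=[N:4][N:8]=[C:7](c3ccccc3)[CH2:9]2)c1`, what has to be made and broken among C7-C9, C1-C9, N4-C1 and C7-N8?

The step drawn here, read from left to right, is a 1,5-electrocyclisation of an N-vinyl nitrile imine.

Let us take the bonds one at a time. C7-C9 forms, and it is the one new bond between atoms that were unconnected in the reactant. It joins the two ends of an open chain, and no connection between two atoms is lost. The other three bonds stay in place and change their multiplicity as drawn. C1-C9, a double bond in the reactant, drops to a single bond. N4-C1, a single bond in the reactant, rises to a double bond. C7-N8 is drawn triple on the left of the arrow and double on the right.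

Now look at what sits on those atoms. The reactant is a neutral molecule that carries two formal charges: a negative one on N4 and a positive one on N8. C9 is a terminal methylene carbon, with two hydrogens and C1 as its neighbours. C1 bears a phenyl ring with two fluorine atoms, both meta to C1. C7 has just two neighbours in the reactant, N8 and an unsubstituted phenyl ring, and in the product it gains C9 as a third.

The product is a five-membered ring of three carbon atoms and two adjacent nitrogen atoms, and it carries no formal charges. C9 is its one saturated ring atom, a methylene group flanked by C1 and C7.

The geometries come from B3LYP-D3(BJ)/def2-SVP and stay the same at both levels; the energies are electronic, in the gas phase; by reaction energy is meant the difference between the reactant and the product, each at its lowest located minimum.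

The reaction energy of this step is -41.4 kcal/mol at B3LYP-D3(BJ)/def2-SVP, -51.8 kcal/mol at ωB97M-V/def2-TZVP: a shift of -10.4 kcal/mol.

Among the 133 steps counted for this class, shifts run from -12.4 kcal/mol to -10.3 kcal/mol in eight cases of ten, with a median of -11.2 kcal/mol; this step is among those counted and lies inside that span.

With a further step of this class in hand, the reaction energy at ωB97M-V/def2-TZVP is estimated as the one at B3LYP-D3(BJ)/def2-SVP less 11.2 kcal/mol, usually to within 1.2 kcal/mol (how far the span above reaches from its median); it is the shift's spread that the margin measures: how near either level comes to the true value is another matter.

This step by the rule: -41.4 kcal/mol less 11.2 kcal/mol comes to -52.6 kcal/mol, where ωB97M-V/def2-TZVP gives -51.8 kcal/mol, 0.8 kcal/mol away, inside the margin.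

How often such an estimate holds was counted on some computed cases of the class; for further cases it may hold less often.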